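I begin with what forms and what breaks, and I want the whole step in front of me. Here it is: `[CuH:5]<-1(<-[CH2:2]=[CH:4]1CN(C(N/N=C(\CC)C)=S)CC=C)<-[C:1]1N(C)C(C)=C(N1C)C>>[Cu:5](<-[C:1]1N(C(C)=C(N1C)C)C)[C@@H:4]([CH3:2])CN(CC=C)C(=S)N/N=C(/C)CC`. By the drawing, C2-H5 forms, and Cu5-H5 and Cu5-C2 break. An arrow shows a ligand atom that lends electrons to the metal, and arrows from neighbouring carbons stand together for one side-on hold. Now I read the metal. Cu5 carries H5, the ring carbon C1, and the alkene C2-C4 of an allyl group. At the start Cu5 holds a tetramethyl imidazolylidene carbene. C2 is the terminal carbon of that alkene. C4 carries the side chain, which leads to a nitrogen with another allyl group and a thiocarbonyl group, and the chain ends in a hydrazone. What does this step do, then? The step is an insertion of an alkene into a copper-hydrogen bond that leaves copper on the inner carbon. That leaves me with questions the drawing holds open. Which alkene carbon takes the copper? The drawing set the direction of addition, the calculation did not find it, and the direction with Cu5 on C2 is not told here. Is this alkene the only group the hydride can reach for? Whether the hydride would take another group of the molecule first was not examined. Before I read any shape, I note where my figures come from. The origin of both energies and geometries is a neural network potential, OrbMol v2; OrbMol v2 was fitted to ωB97M-V/def2-TZVPD, and a small network taught at that level on similar steps corrected both geometries and energies. I follow H5 first. Does it let go of Cu5 early? Cu5-H5 is 1.56 Å in the reactant form and 1.62 Å at the saddle. And what does C2 do, does it leave the metal at the top or afterwards? In the reactant form Cu5-C2 is 2.02 Å, at the saddle point 2.04 Å, in the product form 3.04 Å. How far along is the new bond at the top? C2-H5 passes from 1.55 Å at the saddle to 1.09 Å in the product form. Has the alkene already become a single bond by then? C4-C2 reads 1.44 Å in the transition state, against 1.38 Å in the reactant form and 1.53 Å in the product form. What holds the organic fragment on the metal at the end? In the product form Cu5-C4 measures 1.95 Å. And the carbene, does it stay in place? Cu5-C1 goes from 1.90 Å at the transition state to 1.93 Å in the product form. That gives me the shape at each point, and I turn to the energies. The complex was treated as a singlet at all three points. Gas-phase electronic energy is meant, counted from the first minimum. The climb to the top costs a 16.5 kcal/mol barrier. The barrier comes from a single starting conformer. And where does the walk end? The end lies 18.1 kcal/mol below the start. One caution stays with these figures: zero-point energy is left out of the electronic energies, and a hydrogen moves in this step.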